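`COC(=O)[CH:5]=[N+:4]=[N-:8].FC(F)(F)[N:2]=[CH2:1]`

One group separates the two reactions: the substituent on N2 is trifluoromethyl in one member and cyanomethyl in the other. Each partner meets the same molecule, `COC(=O)C=[N+]=[N-]`: the trifluoromethyl member starts from `C=NC(F)(F)F`, the cyanomethyl member from `C=NCC#N`. Drawn with labels, the trifluoromethyl member is `COC(=O)[CH:5]=[N+:4]=[N-:8].FC(F)(F)[N:2]=[CH2:1]>>COC(=O)[C@H:5]1[N:4]=[N:8][N:2](C(F)(F)F)[CH2:1]1`, and the cyanomethyl member is `COC(=O)[CH:5]=[N+:4]=[N-:8].N#CC[N:2]=[CH2:1]>>COC(=O)[C@@H:5]1[N:4]=[N:8][N:2](CC#N)[CH2:1]1`. Two bonds form in this step, C5-C1 and N8-N2, and a ring of five atoms closes, while C1-N2 and C5-N4 each drop to a single bond. The varied group stands on N2 itself, an atom that gains a bond. Does the change at N2 alter the barrier, and by how much? How far does each new bond get at the transition state, and where does charge sit there?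

Unless something else is named, an energy here is an electronic energy at ωB97M-V/def2-TZVP on geometries from B3LYP-D3(BJ)/def2-SVP in the gas phase, and a barrier is counted from the separated molecules. In the calculation, from the cyanomethyl member to the trifluoromethyl member the barrier in electronic energy above the separated molecules at ωB97M-V/def2-TZVP//B3LYP-D3(BJ)/def2-SVP in the gas phase goes down by 4.4 kcal/mol, from 18.0 kcal/mol to 13.6 kcal/mol.

Now the transition state of each member. Charges are IAO charges and bond orders are Wiberg bond orders in the IAO basis, at B3LYP-D3(BJ)/def2-SVP. The bond to take up now is the one that ends on the substituted atom, N8-N2. How far has it come in each member? Here the share of its change in bond order that N8-N2 has made at the transition state of the trifluoromethyl member, 22%, is smaller than that at the transition state of the cyanomethyl member, 29%. Within each member, the two new bonds can be set against each other: C5-C1 is further along than N8-N2 at the transition state of the trifluoromethyl member, and C5-C1 is further along than N8-N2 at the transition state of the cyanomethyl member. On the carbon side, the two members are about the same in the share of its change in bond order that C5-C1 has made and the charge on C5, all at the transition state. Along the path, the transition state is early in both members.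

The charges come next. For the atom that bears the group, the charge on N2 at the transition state of the trifluoromethyl member, -0.39 e, is more negative than that at the transition state of the cyanomethyl member, -0.31 e, and for its neighbour, the charge on C1 at the transition state of the cyanomethyl member, -0.14 e, is more negative than that at the transition state of the trifluoromethyl member, -0.11 e. The step ends in the new ring, and the reaction energy in electronic energy between the separate, relaxed molecules of the two sides at ωB97M-V/def2-TZVP//B3LYP-D3(BJ)/def2-SVP in the gas phase for the cyanomethyl member, -22.9 kcal/mol, is lower than that for the trifluoromethyl member, -21.4 kcal/mol. Beside these energies stands a second pair of barriers: the barrier in electronic energy above the separated molecules at B3LYP-D3(BJ)/def2-SVP in the gas phase for the trifluoromethyl member, 11.2 kcal/mol, is lower than that for the cyanomethyl member, 13.8 kcal/mol. One reacting atom remains, the partner of N2 in the new bond. At N8, the charge on N8 at the transition state of the cyanomethyl member, -0.01 e, is more negative than that at the transition state of the trifluoromethyl member, 0.04 e. Does the charge on N8 at the transition state go along with the barrier here?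

In this pair the lower barrier in electronic energy above the separated molecules at ωB97M-V/def2-TZVP//B3LYP-D3(BJ)/def2-SVP in the gas phase goes with the more positive charge on N8 at the transition state.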